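Which bonds have to be made and broken, and between which labelled atoms, in this reaction: `N#CC[n:3]1[n:4][c:2](-c2ccccc2)[o:9][c:7]1=O>>N#CC[N-:3][N+:4]#[C:2]c1ccccc1.O=[C:7]=[O:9]`?

As drawn, from left to right, this step is a loss of carbon dioxide from a 1,3,4-oxadiazol-2(3H)-one to a nitrile imine.

What is the reactant? It is a five-membered ring of two nitrogens, two carbons and one oxygen, with a carbonyl oxygen outside the ring. Read round by its labels, the ring joins N3 to N4, N4 to C2, C2 to O9, O9 to C7, and C7 back to N3.

What sits on these atoms? N3 bears a cyanomethyl group, a methylene carbon that links N3 to the cyano group. C2 bears a phenyl group. C7 bears the carbonyl oxygen. N4 and O9 bear no group at all; each has its two ring neighbours and nothing else.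

Which bonds break? There are two, C2-O9 and N3-C7, and both are ring bonds. Cutting them parts the ring into two pieces of unequal size. One is C7 with its carbonyl oxygen and O9, which is carbon dioxide. The other is the nitrile imine, a chain that runs from the cyanomethyl group through N3 and N4 to C2 and its phenyl group.

Which bonds form? No new bond forms between atoms that were apart in the reactant. Every bond of the two products already stands in the reactant, so the step is a pure fragmentation as drawn.

What becomes of the bonds that survive? C7-O9 rises to a double bond, and C7 ends up with two double bonds, one to each oxygen. C2-N4 is drawn as a triple bond in the nitrile imine.

Where do formal charges appear? The reactant is drawn without any. In the nitrile imine, N3 is drawn with a negative charge and N4 with a positive one, while carbon dioxide is drawn neutral.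

How far along the path from the ring to the two products does the saddle point lie, with C2-O9 and N3-C7 both breaking in this one step?

Energies are electronic, at B3LYP-D3(BJ)/def2-SVP in the gas phase, counted from the minimum at the reactant end of the path; how far a bond has come means the share made of its change in Wiberg bond order between the path's two ends. 51.8 kcal/mol up to the saddle point, +38.1 kcal/mol from end to end of the path. At the saddle point C2-O9 measures 2.45 Å (bond order 0.11) and N3-C7 measures 1.69 Å (bond order 0.59).

At the saddle point the two breaking bonds have come 69% of their way on the mean; its class, 89 steps computed alike, has a median of 70%, with eight of ten from 68% to 70%: this step lies at the lower edge of that span, within a point of its end. Halved at the median of their reaction energies, +38.3 kcal/mol, these steps show a median of 70% at the saddle points of the less uphill half and of 69% in the other half: within a point of each other: in this class the two halves do not part; this step is of the less uphill half. Three classes, computed alike and ordered by their median reaction energies, each with that median and, behind it, the median of how far the bonds have come at its saddle points: a 1,3-dipolar cycloaddition of a nitrile imine to a carbonyl group, 54 steps: -42.9 kcal/mol, 26%; a retro-Diels-Alder loss of dinitrogen from a 3,6-dihydropyridazine to a diene, 337 steps: -31.5 kcal/mol, 39%; this step's class, 89 steps: +38.3 kcal/mol, 70%. Over the steps of this step's class the bond in C2-O9's place is the further along at the saddle point in 99 of every 100, the one in N3-C7's place in 0; in 1 the two are level or no call can be made; in this step C2-O9 is the further along. In this step's class the bonds have come within 2 points of the class's median in eight of ten or more of the steps: so much to allow for on a next step of the class.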